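The reacting atoms of `COC(=O)[C:8]1=[C:9](c2cc(F)cc(F)c2)[CH2:1][C:4](=[O:3])[CH2:2]1>>COC(=O)[C:8]([C:9](c1cc(F)cc(F)c1)=[CH2:1])=[CH2:2].[C-:4]#[O+:3]` carry these groups as drawn: a methyl ester group stands on C8, a difluorophenyl ring stands on C9, with its two fluorine atoms meta to the ring carbon bonded to C9, and C1 and C2 are unsubstituted methylene carbons. As drawn, from left to right, this step is a cheletropic loss of carbon monoxide from a cyclic ketone to a diene. The reactant is a five-membered carbocycle. Its carbonyl carbon, C4, bears O3 and is flanked by C1 and C2; C1 is bonded to C9, C2 is bonded to C8, and C8 and C9 are joined by the ring's carbon-carbon double bond. Each substituent therefore stands one bond from a methylene carbon: the aryl-bearing C9 is next to C1, and the ester-bearing C8 is next to C2. C4 bears no hydrogen atom, and its two single bonds are both ring bonds. The carbonyl group of the ester lies outside the ring, and none of its bonds appears among those that change. Two bonds break, C1-C4 and C2-C4, and these are the two ring bonds of the carbonyl carbon. C4 and O3 leave as carbon monoxide, in which C4-O3 rises to a triple bond. In the remaining four-carbon chain, C1-C9 rises to a double bond, C8-C2 rises to a double bond, and C9-C8 drops to a single bond. The new diene has C1 and C2 as its methylene ends, with the aryl ring on C9 and the ester group on C8. Gas phase, electronic energies, barriers from the reactant at its lowest located minimum; the geometries come from B3LYP-D3(BJ)/def2-SVP. From B3LYP/def2-SVP to B3LYP-D3(BJ)/def2-SVP this step's barrier goes from 56.9 kcal/mol to 54.1 kcal/mol: by -2.8 kcal/mol. That move has a median of -1.1 kcal/mol in its class (378 steps computed alike) and runs from -1.8 kcal/mol to -0.6 kcal/mol in eight of ten: this step lies under the lower end of that span. For a next step of this class computed alike: add the class's median to the barrier at B3LYP/def2-SVP and allow for 0.7 kcal/mol: so near the sum came to the barrier at B3LYP-D3(BJ)/def2-SVP in eight of ten or more of these steps. For this step the sum did not come within the allowance: 55.8 kcal/mol, 1.7 kcal/mol from its barrier at B3LYP-D3(BJ)/def2-SVP.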